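`Fc1c(F)c(F)c([N:3]=[N+:4]=[N-:9])c(F)c1F.C/[CH:2]=[CH:1]/[N+](=O)[O-]`

Two bonds have to be made, N3-C2 and N9-C1, and the reaction as drawn is `Fc1c(F)c(F)c([N:3]=[N+:4]=[N-:9])c(F)c1F.C/[CH:2]=[CH:1]/[N+](=O)[O-]>>C[C@@H:2]1[N:3](c2c(F)c(F)c(F)c(F)c2F)[N:4]=[N:9][C@H:1]1[N+](=O)[O-]`. No bond is drawn as breaking outright. The C2-C1 double bond drops to a single bond, and so does the N3-N4 double bond. N3 is the azide nitrogen that carries the pentafluorophenyl ring, and N9 is the terminal nitrogen at the other end of the azide. C2 carries the methyl group and C1 carries the nitro group. The product is a five-membered ring with three nitrogens in a row and two carbons, and the methyl and nitro groups end up on neighbouring ring carbons.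

The step drawn here, read from left to right, is a 1,3-dipolar cycloaddition of an azide to an alkene.

What I want from the calculation is a number for the climb to the saddle point. How high is it? And when someone quotes the barrier of this one saddle point, which number do they mean, and how far do the other numbers lie from it?

What follows is electronic energy at ωB97M-V/def2-TZVP on geometries from B3LYP-D3(BJ)/def2-SVP in the gas phase, with each barrier counted from the separated molecules, wherever nothing else is named. The azide and the alkene have to get over a barrier that comes to 15.9 kcal/mol above the separated molecules, in electronic energy at ωB97M-V/def2-TZVP//B3LYP-D3(BJ)/def2-SVP in the gas phase. That is the bare figure, and each further kind of energy is a new entry for the same saddle point.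

Zero-point energy comes first, and the saddle point then has a barrier that comes to 17.2 kcal/mol above the separated molecules, in electronic energy with zero-point energy at ωB97M-V/def2-TZVP//B3LYP-D3(BJ)/def2-SVP in the gas phase. Enthalpy is the next entry, with a barrier that comes to 16.6 kcal/mol above the separated molecules, in enthalpy at ωB97M-V/def2-TZVP//B3LYP-D3(BJ)/def2-SVP in the gas phase. The entry after that is the one a rate is worked from, the activation term that counts thermal motion and entropy at both ends of the climb. For this step that entry is a barrier that comes to 30.7 kcal/mol above the separated molecules, in free energy (harmonic, 1 atm) at ωB97M-V/def2-TZVP//B3LYP-D3(BJ)/def2-SVP in the gas phase. Turning to the level that made the geometries, at B3LYP-D3(BJ)/def2-SVP in the gas phase, free energy (harmonic, 1 atm) in place of electronic energy raises the barrier, counted from the separated molecules, by 14.8 kcal/mol. The treatment of the low modes is the next setting, and it brings a barrier that comes to 31.8 kcal/mol above the separated molecules, in free energy (low modes after Grimme, 1 atm) at ωB97M-V/def2-TZVP//B3LYP-D3(BJ)/def2-SVP in the gas phase. A change of standard state brings a barrier that comes to 28.9 kcal/mol above the separated molecules, in free energy (harmonic, 1 M) at ωB97M-V/def2-TZVP//B3LYP-D3(BJ)/def2-SVP in the gas phase. With both settings changed, the saddle point has a barrier that comes to 29.9 kcal/mol above the separated molecules, in free energy (low modes after Grimme, 1 M) at ωB97M-V/def2-TZVP//B3LYP-D3(BJ)/def2-SVP in the gas phase.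

That covers the kinds of energy. Now the structures stay fixed and the method changes. How far does the answer move on the same geometries? One set of structures, the saddle point and the minima on both sides as optimised at B3LYP-D3(BJ)/def2-SVP, gives a barrier in electronic energy above the separated molecules in the gas phase of 10.7 kcal/mol at B3LYP-D3(BJ)/def2-SVP, 10.6 kcal/mol at PBE0-D3(BJ)/def2-SVP, 14.4 kcal/mol at PBE0-D3(BJ)/def2-TZVP and 15.9 kcal/mol at ωB97M-V/def2-TZVP. Look at the two functionals on one basis set: with B3LYP-D3(BJ)/def2-SVP as the reference, PBE0-D3(BJ)/def2-SVP//B3LYP-D3(BJ)/def2-SVP moves the barrier, counted from the separated molecules, by no more than 0.1 kcal/mol, in electronic energy in the gas phase: the two values count as about the same. Then the basis set changes as well, and with B3LYP-D3(BJ)/def2-SVP as the reference, PBE0-D3(BJ)/def2-TZVP//B3LYP-D3(BJ)/def2-SVP gives a barrier, counted from the separated molecules, that is 3.7 kcal/mol higher, in electronic energy in the gas phase.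

Where does the step lead once the ring is closed? The path ends with a reaction energy of -14.3 kcal/mol between the minima at the two ends of the path, in electronic energy at B3LYP-D3(BJ)/def2-SVP in the gas phase. The step also shows a reaction energy of -20.3 kcal/mol between the minima at the two ends of the path, in electronic energy at ωB97M-V/def2-TZVP//B3LYP-D3(BJ)/def2-SVP in the gas phase.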